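`CC(C)(NN)[C:3](C)=[O:1].[H][H]`

Ring of four atoms at the saddle point, C3, O1, Ha and Hb: all the bonds of this step change there, and the reaction as drawn is `CC(C)(NN)[C:3](C)=[O:1].[H][H]>>CC(C)(NN)[CH:3](C)[OH:1]`. A class here gathers steps in which the same bonds change; in this step a carbon-hydrogen bond forms, a hydrogen-oxygen bond forms, a hydrogen-hydrogen bond breaks and a carbon-oxygen double bond becomes a single bond; its fellow members are steps that start from two molecules, from a public data set, recomputed here. In the steps of one class the same bonds change and the same ones share an atom; the members have at most 9 non-hydrogen atoms.

One molecule is a ketone with five carbons and a chain of two nitrogens. Its carbonyl carbon is C3, double-bonded to O1. C3 has two further neighbours: a methyl group and a carbon that bears no hydrogen. That carbon carries two methyl groups and the nitrogen chain. The nitrogen bonded to it bears one hydrogen, and the terminal nitrogen bears two. The other molecule is dihydrogen, the two atoms Ha and Hb joined by one bond.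

In this step Ha-Hb breaks. C3-Hb forms at the carbonyl carbon, O1-Ha forms at the oxygen, and C3-O1 drops to a single bond. The product is a secondary alcohol with a new hydroxyl group: O1 bears Ha, and C3 now bears Hb, O1, its methyl group and the neighbouring carbon. These four groups on C3 all differ, and the drawing gives that carbon no configuration.

In this class two molecules meet at the saddle point; level, geometries and harmonic frequencies: B3LYP-D3(BJ)/def2-SVP, gas phase; both barriers count from the separated molecules. Zero-point energy is what a molecule's vibrations keep at absolute zero; a barrier takes in its change from starting point to saddle point. For this step the calculation gives 66.0 kcal/mol in electronic energy and 68.9 kcal/mol with zero-point energy: its correction is +2.9 kcal/mol. In the 44 steps counted for this class the median correction is +1.8 kcal/mol, four in five from +1.1 kcal/mol to +3.0 kcal/mol; this step's correction lies inside that range. To estimate a further step of this class, add 1.8 kcal/mol to its electronic barrier and expect to be within 1.2 kcal/mol, as for at least four in five counted steps. For this step the sum is 67.8 kcal/mol, the computed barrier 68.9 kcal/mol: a gap of 1.1 kcal/mol, inside the margin.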